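A: On seeing `C[C:6](N)([CH:5]=[C:4]=[O:3])[CH3:7]>>[O+:3]#[C-:4].C/[C:6](N)=[CH:5]/[CH3:7]`, the forecaster thought of a ketene losing carbon monoxide in a single move with a methyl shift.

B: Read the drawing for me first. Which bonds have to change?

A: C7 starts on C6 and ends on C5, and C4 leaves C5 with O3 as carbon monoxide. So C7-C5 forms, while C5-C4 and C6-C7 break. C6-C5 rises to a double bond, and C4-O3 to a triple bond. C6 keeps its amino group and its other methyl group.

B: How hard did that look from the structures alone?

A: The forecaster reasoned that the step would join a carbon-carbon cleavage at the ketene carbon to a methyl shift. It argued that a methyl group would migrate poorly compared with hydrogen or aryl. It thought that the lone pair of the amino group would feed into C6 as the methyl group departed. It concluded that this donation would keep the barrier beneath what a bare ketene would need.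

B: What did it picture at the top of the path?

A: It pictured C7 bridging C6 and C5 in a three-center arrangement. The forecaster expected C6-C7 to be stretched past a normal single bond, with C7-C5 a little longer still. Carbon monoxide should be well on its way out before the methyl group completed its transfer. The forecaster concluded that the transition state would sit late along the path.

B: Now the calculation. What kind of path does it find?

A: The path has a single stage. The motion across the top comes with a single imaginary frequency of 758i cm-1, and C7-C5 makes up 58% of the stretching of the three forming and breaking bonds in the imaginary mode.

B: Start with the new bond. What distances does it pass through?

A: For the new bond the calculation has a C7-C5 distance of 1.50 Å at the product end of the path and a C7-C5 distance of 1.84 Å at the transition state. The forecast of 2.00 Å for C7-C5 came out 0.16 Å too long.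

B: And the bond that C7 leaves?

A: The computed path takes it from a C6-C7 distance of 1.54 Å at the reactant end of the path to a C6-C7 distance of 1.99 Å at the transition state. The forecast of 1.90 Å for C6-C7 came out 0.09 Å too short, which counts as a hit.

B: That leaves the bond to the departing carbon monoxide.

A: Here the computed path runs from a C5-C4 distance of 1.32 Å at the reactant end of the path to a C5-C4 distance of 1.49 Å at the transition state. C6-C7 at the transition state, 1.99 Å, is longer than C5-C4, 1.49 Å.

B: Distances alone leave the extent of change open. What do the bonds look like in bond order?

A: By bond order is meant the Wiberg bond order in the IAO basis, by charge the IAO charge, at B3LYP-D3(BJ)/def2-SVP. The computed structure shows C7-C5 with a bond order of 0.50 at the transition state, C6-C7 with a bond order of 0.42 and C5-C4 with a bond order of 1.22. On the departing fragment the calculation adds C4-O3 with a bond order of 1.88.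

B: Put those on a common scale.

A: C7-C5 has covered 48% of the way to its product bond order, and C6-C7 has covered 58% of the way to its product bond order. C5-C4 has covered 29% of the way to its product bond order, and on average the three forming and breaking bonds stand at 45% of their change in bond order. With C5-C4 trailing both bonds to C7, carbon monoxide is less far on its way out at the transition state than the forecaster pictured. Across the three bonds the calculation reports a synchronicity of 0.83 at the transition state.

B: So where along the path does the structure stand?

A: The blind forecast that the transition state would be late does not hold: this is a central transition state.

B: Do the carbons at the ketene end show a shift in charge?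

A: C4 with a charge of 0.43 e at the reactant end of the path stands beside C4 with a charge of 0.02 e at the transition state. For the next carbon along the calculation has C5 with a charge of -0.38 e at the reactant end of the path and C5 with a charge of -0.16 e at the transition state.

B: Last, the energy. How do the two ends compare, and how high is the climb?

A: The level is ωB97M-V/def2-TZVP//B3LYP-D3(BJ)/def2-SVP in the gas phase and the energies are given in electronic energy, unless something else is named; a barrier is counted from the minimum at the reactant end of the path. The calculation arrives at a reaction energy in electronic energy between the minima at the two ends of the path at ωB97M-V/def2-TZVP//B3LYP-D3(BJ)/def2-SVP in the gas phase that comes to -4.5 kcal/mol. The climb comes out as a barrier of 81.1 kcal/mol in electronic energy above the minimum at the reactant end of the path at ωB97M-V/def2-TZVP//B3LYP-D3(BJ)/def2-SVP in the gas phase. The blind forecast of 50.0 kcal/mol for the barrier in electronic energy above the minimum at the reactant end of the path at ωB97M-V/def2-TZVP//B3LYP-D3(BJ)/def2-SVP in the gas phase came out 31.1 kcal/mol too low.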